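Begin with me at the reactant end of the path, before any bond has started to change. What do you have on the board? The reaction as drawn, with labels on the reacting atoms, is `N#Cc1ccc(/[CH:3]=[CH:1]\[O:6][CH2:8][C:4]#[CH:7])cc1>>N#Cc1ccc([C@H:3]([CH:7]=[C:4]=[CH2:8])[CH:1]=[O:6])cc1`. As drawn, from left to right, this step is a propargyl Claisen-type [3,3]-sigmatropic rearrangement to an allene.

Now read the reactant with me, starting from the aromatic ring. C3 carries the benzene ring, and that ring has a cyano group in the position para to C3. C3 is joined by a double bond to C1, and C1 carries O6. O6 is bonded to the methylene carbon C8, and C8 is bonded to C4. C4 is joined by a triple bond to C7, the terminal alkyne carbon, which bears one hydrogen. So one chain runs from C3 through C1, O6, C8 and C4 to C7, with a carbon-carbon double bond at one end and a carbon-carbon triple bond at the other.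

Which bonds have to change? Look at the two ends of that chain. C3-C7 forms, and it is the one new bond. O6-C8 breaks, and it is the one bond lost. Four further bonds change their order. C1-O6 rises to a double bond, which makes C1 the carbon of an aldehyde. C3-C1 drops to a single bond. C8-C4 rises to a double bond, and C4-C7 drops to a double bond. Where do these atoms stand when the bonds are changing? At the saddle point the reacting atoms C3, C1, O6, C8, C4 and C7 form a ring of six atoms.

And what bears on those atoms? The aromatic ring on C3 is the one group beyond the chain's own atoms. C3 also has a hydrogen, C1 and C7 have one hydrogen each, C8 has two, and C4 has none.

What does the product look like? C3 now holds four different groups: the aromatic ring, a hydrogen, the aldehyde carbon C1, and C7. It is drawn with a defined configuration. C7, C4 and C8 make up the allene, which ends in a methylene group at C8. The cyano group stands on the ring as it did in the reactant.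

At B3LYP-D3(BJ)/def2-SVP in the gas phase: electronic energies, counted from the minimum at the reactant end of the path; a bond's progress is the share made of its change in Wiberg bond order between the path's two ends. This step's barrier is 28.2 kcal/mol and its reaction energy -17.6 kcal/mol. At the saddle point C3-C7 measures 2.36 Å (bond order 0.25) and O6-C8 measures 1.92 Å (bond order 0.43). At the saddle point the two forming and breaking bonds have come 40% of their way on the mean; its class, 190 steps computed alike, has a median of 38%, with eight of ten from 35% to 41%: this step lies at the upper edge of that span, within a point of its end. These steps split at their median reaction energy, -24.2 kcal/mol: the more downhill half has its saddle points at a median of 37%, the other half at 40%: in this class the bonds have come less far at the saddle points of the more downhill steps; this step is of the less downhill half. From class to class: of the 154 classes computed alike, the third whose median reaction energies are the most downhill (-108.0 kcal/mol to -35.0 kcal/mol) has its classes' saddle points at a median of 26%, the middle third 39%, the third at the uphill end (-10.0 kcal/mol to +38.3 kcal/mol) 51%; this step's class, at -24.2 kcal/mol, is of the middle third; for related steps textbooks know this direction, the more downhill the earlier the saddle point, as the Hammond postulate. Within 3 points of the median of this step's class: there lie eight of ten or more of its steps, and so much a next step of the class has to allow for; less far the more downhill that next step is.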